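`c1ccc(CC[C@@:9]2([Cl:2])[N:8]=[N:6]2)cc1`

C9-N8, C9-N6 and N8-N6 are the bonds at issue in `c1ccc(CC[C@@:9]2([Cl:2])[N:8]=[N:6]2)cc1>>c1ccc(CC[C:9][Cl:2])cc1.[N:8]#[N:6]`.

The step drawn here, read from left to right, is a loss of dinitrogen from a diazirine to a carbene.

What is the reactant? The reactant `[Cl:2][C:9]1(CCc2ccccc2)[N:8]=[N:6]1` holds a ring of three atoms: C9, N8 and N6. N8 and N6 are joined to each other by a double bond, and each of them is joined to C9 by a single bond.

What sits on these ring atoms? C9 is the one carbon of the ring, and it carries two further groups: the chlorine atom Cl2 and a chain of two methylene units that ends in an unsubstituted phenyl ring. N8 and N6 carry no substituent and no hydrogen. No atom on either side bears a formal charge as drawn.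

Which bonds are made and which are broken? Two bonds break, C9-N8 and C9-N6, and the drawing marks no new bond between atoms that were apart. Between N8 and N6 the double bond rises to a triple bond. The phenyl ring and the two methylene units stand outside these changes.

What comes out? One product, `[N:8]#[N:6]`, is dinitrogen, built from N8 and N6 alone. The other, `[Cl:2][C:9]CCc1ccccc1`, is the carbene: the ring is gone, and C9 now bears two substituents, Cl2 and the methylene end of the chain, with no bond to nitrogen left.

Both barriers are electronic energies in the gas phase, counted from the reactant at its lowest located minimum, on geometries from B3LYP-D3(BJ)/def2-SVP.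

Between B3LYP-D3(BJ)/def2-SVP and ωB97M-V/def2-TZVP this step's barrier moves by +0.3 kcal/mol: from 35.6 kcal/mol to 35.9 kcal/mol.

For that change the class's median is +1.5 kcal/mol over 53 steps computed alike; eight of ten lie between -0.2 kcal/mol and +2.6 kcal/mol; this step lies inside that span.

In eight of ten or more of these steps the class's median, added to the barrier at B3LYP-D3(BJ)/def2-SVP, gave the barrier at ωB97M-V/def2-TZVP to within 1.7 kcal/mol: on a next step of the class computed alike allow for that much.

For this step the sum is 37.1 kcal/mol and the barrier at ωB97M-V/def2-TZVP 35.9 kcal/mol: 1.2 kcal/mol apart, within the allowance; without the median added the miss is 0.3 kcal/mol; this step is one of the 53 steps counted.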